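`O=C1CC[N+:5](=[CH2:7])[N-:4]1.C=CC[CH:8]=[CH2:2]>>C=CC[C@@H:8]1[CH2:7][N:5]2CCC(=O)[N:4]2[CH2:2]1`

`O=C1CC[N+:5](=[CH2:7])[N-:4]1.C1CC1[CH:8]=[CH2:2]>>O=C1CC[N:5]2[CH2:7][C@@H:8](C3CC3)[CH2:2][N:4]12`

As drawn, from left to right, either reaction is a 1,3-dipolar cycloaddition of an azomethine imine to an alkene.

One group changes between the two drawings: the allyl member carries an allyl group on C8 of its alkene, and the cyclopropyl member carries a cyclopropyl group on that same atom. The azomethine imine is the same molecule in both reactions. It is a five-membered ring with two neighbouring nitrogens, N4 and N5. A carbonyl carbon is bonded to N4, and two methylene groups link that carbon back to N5. N4 bears the negative charge and N5 the positive one, and N5 has a double bond to the methylene carbon C7 outside the ring. In each alkene, C8 has a double bond to the terminal methylene carbon C2. Two new bonds form, C7-C8 and N4-C2. C7-N5 drops to a single bond, and C8-C2 drops to a single bond. The changed group therefore sits directly on a reacting atom, C8, which gains a bond. Each product is neutral and has two five-membered rings sharing the N4-N5 bond; the new ring is N4, N5, C7, C8 and C2. The allyl product keeps its terminal double bond on the side chain at C8, and the cyclopropyl product keeps its three-membered ring there.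

Two barriers that lie 1.0 kcal/mol or less apart count as too close to call; the geometries come from B3LYP-D3(BJ)/def2-SVP for both levels; the barriers are given in electronic energy, in the gas phase; both members' barriers are counted from the separated molecules. At B3LYP-D3(BJ)/def2-SVP the calculation gives 6.3 kcal/mol for the allyl member and 7.6 kcal/mol for the cyclopropyl member: the allyl member has the lower barrier, by 1.3 kcal/mol. At ωB97M-V/def2-TZVP the barrier is 10.8 kcal/mol for the allyl member and 11.7 kcal/mol for the cyclopropyl member: the two lie 0.9 kcal/mol apart, too close to call. The barriers move by +4.5 kcal/mol for the allyl member and by +4.1 kcal/mol for the cyclopropyl member between B3LYP-D3(BJ)/def2-SVP and ωB97M-V/def2-TZVP: the gap (the cyclopropyl member's barrier less the allyl member's) goes from +1.3 kcal/mol to +0.9 kcal/mol and so moves by 0.4 kcal/mol. With 105 pairs of 134 reactions of this class counted, 5.4 kcal/mol is the median size of a barrier's move and 0.4 kcal/mol that of a gap's; eight of ten gaps move by 0.9 kcal/mol or less; the order that is called at B3LYP-D3(BJ)/def2-SVP, in 79 pairs, stands at ωB97M-V/def2-TZVP in 70, is turned round in 1 and is too close to call in 8; this pair is one of those counted. If a further pair of this class is in question, the gap at ωB97M-V/def2-TZVP is estimated as the gap at B3LYP-D3(BJ)/def2-SVP, plus or minus 0.9 kcal/mol in eight cases of ten; against a gap's 0.4 kcal/mol, a barrier's own median move is 5.4 kcal/mol: twice as much or more; the 0.9 kcal/mol comes from the spread of the gaps' moves and says nothing of the error of either level. With 0.4 kcal/mol, the move of this pair's gap lies within the allowance of 0.9 kcal/mol; the pair's order, called at B3LYP-D3(BJ)/def2-SVP, comes too close to call at ωB97M-V/def2-TZVP.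

How often such an estimate holds was counted on some computed cases of the class; for further cases it may hold less often.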